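Notes to self on this step, to rebuild it later from the drawings alone. Start with the ring, `O=c1o[cH:2][cH:1][cH:8][c:3]1Cl`. C3 carries the chlorine and stands next to the ring carbonyl carbon. C2 carries a hydrogen and stands next to the ring oxygen. Between them run C8 and C1, each with one hydrogen, so the four carbons C3, C8, C1 and C2 make a chain with C3 and C2 at its ends. Now the alkyne, `COB(OC)[C:7]#[CH:9]`. C7 carries the boron atom with its two methoxy groups, and C9 at the other end carries a hydrogen.

The whole step as drawn: `O=c1o[cH:2][cH:1][cH:8][c:3]1Cl.COB(OC)[C:7]#[CH:9]>>COB(OC)[C:7]1=[CH:9][C@@:3]2(Cl)C(=O)O[C@@H:2]1[CH:1]=[CH:8]2`. As drawn, from left to right, this step is a Diels-Alder reaction of a 2-pyrone with an alkyne.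

Two bonds form: C3-C9 joins the chlorine-bearing carbon to the hydrogen-bearing end of the alkyne, and C2-C7 joins the carbon beside the ring oxygen to the boron-bearing end. As drawn, no bond breaks. C8-C1 rises to a double bond, and C1-C2 and C3-C8 each drop to a single bond. C9-C7 is a triple bond in the alkyne and a double bond in the drawn product. The chlorine stays on C3 and the boron group stays on C7. The ring oxygen and the carbonyl carbon end as a bridge between C2 and C3. In the drawn product C3 holds the chlorine, the carbonyl carbon, C8 and C9, and C2 holds its hydrogen, the ring oxygen, C1 and C7.

Still open are the place of the transition state on the path, how far the bond changes have come there, and its height. Conventions for the energies: barriers are counted from the complex of the two partners; unless something else is named they are given in electronic energy, in the gas phase, at B3LYP-D3(BJ)/def2-SVP. For the bonds: the bond orders are of Wiberg's kind, in the IAO basis.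

Along the path the bonds change in one stage. Where does the transition state lie? The transition state lies at 45% of the stretch of the path in which the bonds change. How far have the bond changes come by that point? Judged by how far the bond changes have come at the transition state, 38% on average (under 40% early, over 60% late), the transition state is early; the per cent of the stretch says where it lies on the way, which is another measure. Look at C3-C9 and C2-C7 there: 45% into the stretch of the path in which the bonds change, the electronic energy at B3LYP-D3(BJ)/def2-SVP in the gas phase stands at 24.7 kcal/mol above the complex of the two partners; C3-C9 is 2.12 Å long (bond order 0.39), C2-C7 is 2.22 Å long (0.34).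

How high is the barrier? The calculation gives a barrier of 24.7 kcal/mol in electronic energy above the complex of the two partners at B3LYP-D3(BJ)/def2-SVP in the gas phase. Beside it stands a barrier of 26.0 kcal/mol in electronic energy above the complex of the two partners at ωB97M-V/def2-TZVP//B3LYP-D3(BJ)/def2-SVP in the gas phase.

Then C3-C9 and C2-C7 once more: 96% into the stretch of the path in which the bonds change, the electronic energy at B3LYP-D3(BJ)/def2-SVP in the gas phase stands at 9.0 kcal/mol below the complex of the two partners; C3-C9 is 1.62 Å long (bond order 0.92), C2-C7 is 1.64 Å long (0.90).

At 96% of that stretch the path is not yet at its end: the energy there lies 13.9 kcal/mol above the minimum at the product end of the path. The step comes out with a reaction energy of -22.9 kcal/mol in electronic energy between the minima at the two ends of the path at B3LYP-D3(BJ)/def2-SVP in the gas phase.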